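State the course and the barrier of the step `C[S:6]Cc1cc(F)cc(F)c1.COC(=O)[CH2:7][Br:8]>>COC(=O)[CH2:7][S@+:6](C)Cc1cc(F)cc(F)c1.[Br-:8]`.

S6 carries a methyl group and a benzyl methylene, and the ring on that methylene has two fluorine atoms, both meta to it. C7 is a methylene carbon that bears Br8 on one side and the carbonyl carbon of a methyl ester on the other. On the right of the arrow S6 has three carbon neighbours and a formal positive charge, and Br8 stands alone as bromide. So S6-C7 forms and C7-Br8 breaks. The step drawn here, read from left to right, is a bimolecular alkylation of a sulfide by an alkyl halide to a sulfonium salt.

From these structures one would expect the sulfur lone pair to attack C7 from the back and to push out bromide. The forecaster reasoned that a soft sulfur and a soft bromide should give a synchronous displacement. It expected the two bonds to change together, with neither one ahead of the other. It expected a single transition state as well, with no intermediate and no shoulder on the path. The forecaster judged that the transition state would be central, because charge would be separated and the ion pair should lie below it by no enormous margin. The forecaster reasoned that the ester group beside C7 should lower the barrier, while the fluorinated ring should dull the sulfur and raise the barrier slightly. It expected the polar medium to help as well.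

For the path itself, unless something else is named, an energy here is an electronic energy at B3LYP-D3(BJ)/ma-def2-SVP (with p functions on hydrogen) in a conductor-like polarizable continuum model of acetonitrile, and a barrier is counted from the complex of the two partners; the geometries were optimised in that medium too. The bond orders are of Wiberg's kind, in the IAO basis.

Where on the path does the transition state lie? The transition state lies at 49% of the stretch of the path in which the bonds change. For S6-C7 and C7-Br8, at 49% of the stretch of the path in which the bonds change the electronic energy at B3LYP-D3(BJ)/ma-def2-SVP (with p functions on hydrogen) in a conductor-like polarizable continuum model of acetonitrile is 13.2 kcal/mol above the complex of the two partners, with S6-C7 at 2.43 Å (bond order 0.41), C7-Br8 at 2.51 Å (0.43).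

On its position: the blind forecast that the transition state would be central holds: the two forming and breaking bonds have made 49% of their change in bond order at the transition state, on average: by that measure (under 40% early, over 60% late) it is central; where it lies on the way, in per cent of the stretch, is another measure.

And the sequence of the two bond changes? The blind forecast that the two bonds would change together along the path has the numbers leaning against it: the bond orders at the transition state put the breaking of C7-Br8 ahead of the forming of S6-C7, though not by enough on every measure for a firm call. The forecast that the path would run in one stage holds: the path runs in one stage.

How high is the barrier? The calculation gives a barrier of 20.0 kcal/mol in electronic energy above the complex of the two partners at ωB97M-V/def2-TZVP//B3LYP-D3(BJ)/ma-def2-SVP (with p functions on hydrogen) in a conductor-like polarizable continuum model of acetonitrile. Beside it stands a barrier of 13.2 kcal/mol in electronic energy above the complex of the two partners at B3LYP-D3(BJ)/ma-def2-SVP (with p functions on hydrogen) in a conductor-like polarizable continuum model of acetonitrile. The blind forecast of 17.0 kcal/mol for the barrier in electronic energy above the complex of the two partners at B3LYP-D3(BJ)/ma-def2-SVP (with p functions on hydrogen) in a conductor-like polarizable continuum model of acetonitrile lies 3.8 kcal/mol over the calculated value.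

Then, for S6-C7 and C7-Br8, at 97% of the stretch of the path in which the bonds change the electronic energy at B3LYP-D3(BJ)/ma-def2-SVP (with p functions on hydrogen) in a conductor-like polarizable continuum model of acetonitrile is 0.9 kcal/mol above the complex of the two partners, with S6-C7 at 1.94 Å (bond order 0.88), C7-Br8 at 2.96 Å (0.05). In the calculation, at 97% of that stretch the path is not yet at its end: the energy there lies 5.2 kcal/mol above the minimum at the product end of the path. The step has a -4.3 kcal/mol reaction energy in electronic energy between the minima at the two ends of the path at B3LYP-D3(BJ)/ma-def2-SVP (with p functions on hydrogen) in a conductor-like polarizable continuum model of acetonitrile.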